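Here is the drawing from which you name the bonds to be made and changed: `N#CC[N:6]=[N+:8]=[N-:9].CCO[C:2]#[CH:7]>>CCO[c:2]1[n:9][n:8][n:6](CC#N)[cH:7]1`. The step drawn here, read from left to right, is a 1,3-dipolar cycloaddition of an azide to an alkyne. Two bonds form: N6-C7 and N9-C2. Which bonds change their order? Three of them do, with the order going down as they become aromatic: C7-C2, drawn as a triple bond in the alkyne, and N6-N8 and N8-N9, drawn as double bonds in the azide. All three pairs of atoms stay bonded in the product.

So what are you looking at on the left? The azide `N#CC[N:6]=[N+:8]=[N-:9]` is a chain of three nitrogens, N6, N8 and N9, joined by double bonds as drawn. N8 carries the formal plus charge and N9 the formal minus charge. N6 has no formal charge, and it bears a methylene group, which in turn carries a cyano group. N9 bears no other group at all. The two ends of the chain, N6 and N9, are the atoms that take new partners, and N8 stands between them with none.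

And the other molecule? The alkyne `[CH:7]#[C:2]OCC` has two carbons, C2 and C7. C2 bears the oxygen of an ethoxy group, and C7 bears one hydrogen. Which end pairs with which? The labels tell you: N6, the nitrogen with the methylene group, pairs with C7, the carbon with the hydrogen, and N9 pairs with C2, the carbon with the oxygen.

What is new on the right? The product `CCO[c:2]1[cH:7][n:6](CC#N)[n:8][n:9]1` has a five-membered ring of three nitrogens and two carbons. N6 now bears C7 beside its methylene group, and C2 now bears N9 beside its ethoxy oxygen.

Counted from the separated molecules; in this class two molecules meet at the saddle point; all at B3LYP-D3(BJ)/def2-SVP, geometries and harmonic frequencies too, as ideal gases at 298.15 K and 1 atm each. The Gibbs free energy of activation is the electronic barrier plus the changes in zero-point energy and thermal enthalpy, plus the entropy term, which is minus the temperature times the change in entropy. In electronic energy 14.3 kcal/mol, in free energy 27.0 kcal/mol: this reaction's correction comes to +12.7 kcal/mol. Two molecules become one unit at the saddle point, so free motion turns into vibration: the entropy term alone comes to +12.5 kcal/mol. Four in five of 132 counted reactions of the class show a correction from +11.5 kcal/mol to +14.1 kcal/mol, median +12.4 kcal/mol; here it lies inside that range. For a further reaction of the class: its electronic barrier plus 12.4 kcal/mol, margin 1.7 kcal/mol: enough in at least four of five counted reactions. This reaction's own sum, 26.7 kcal/mol, misses the computed 27.0 kcal/mol by 0.3 kcal/mol: inside the margin.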